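Notes to self on a shift of a cumulated chain from the carbon of a carboxyl group to its carbonyl oxygen. The reactant is `O=C=C=CC(=O)O`, with labels `O=C=C=[CH:5][C:8](=[O:2])[OH:4]`. C5 is the end carbon of a cumulated chain that finishes in a ketene oxygen. It carries one hydrogen and the carboxylic acid carbon C8. C8 in turn bears the carbonyl oxygen O2 and the hydroxy oxygen O4. The product is `[H]/[O+]=[C-]\OC=C=C=O`, with labels `[H]/[O+:4]=[C-:8]\[O:2][CH:5]=C=C=O`. There the chain hangs on O2, and C8 is drawn with a formal negative charge next to a positively charged O4, which keeps its hydrogen.

Reading the two drawings against each other: C5-O2 forms and C8-C5 breaks. The drawn double bond of C8-O2 drops to a single bond, and C8-O4 rises to a double bond. The three atoms C5, C8 and O2 make up the ring at the transition state.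

What would one say from the drawings alone? The forecaster reasoned that C5 is an electrophilic carbon and mistook O2 for the only nucleophilic partner within reach, though O4 also sits on C8 and has lone pairs. It reasoned that a lone pair on O2 would therefore reach over to C5 as the opening move. The forecaster expected C8-C5 to give way only once the new carbon-oxygen bond was largely made, so that C5-O2 would change before C8-C5. The forecaster pictured a path in two stages over a single transition state: ring closure, then cleavage. The product was thought to be very high in energy, since C8 would end up with one bond too few. The forecaster concluded that the transition state should be late for that reason. For the barrier the forecaster assumed the size it thought typical of shifts that leave a carbene-like carbon.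

Now the calculation, walked from the reactant end. Conventions to pin down before any number: the level is B3LYP-D3(BJ)/def2-SVP in the gas phase and the energies are given in electronic energy, unless something else is named; a barrier is counted from the minimum at the reactant end of the path. Likewise, the bond orders are of Wiberg's kind, in the IAO basis and the charges are IAO charges.

The thing to look at near the start of the bond-changing stretch is the distance from O2 to C5 and the state of the carbon-carbon bond beside it. In the calculation, 1% into the stretch of the path in which the bonds change, the electronic energy at B3LYP-D3(BJ)/def2-SVP in the gas phase stands at 25.2 kcal/mol above the minimum at the reactant end of the path; C5-O2 is 2.09 Å long (bond order 0.11), C8-C5 is 1.53 Å long (0.94).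

Next stop is the top of the profile, same two bonds, same questions. Where does it lie? The answer: the transition state lies at 51% of the stretch of the path in which the bonds change. At that place, 51% into the stretch of the path in which the bonds change, the electronic energy at B3LYP-D3(BJ)/def2-SVP in the gas phase stands at 73.2 kcal/mol above the minimum at the reactant end of the path; C5-O2 is 1.55 Å long (bond order 0.67), C8-C5 is 1.78 Å long (0.52).

How high is the climb? The computed path has a barrier of 73.2 kcal/mol in electronic energy above the minimum at the reactant end of the path at B3LYP-D3(BJ)/def2-SVP in the gas phase. A single-point check on the same geometry comes out as a barrier of 73.9 kcal/mol in electronic energy above the minimum at the reactant end of the path at ωB97M-V/def2-TZVP//B3LYP-D3(BJ)/def2-SVP in the gas phase.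

For each bond I also want the midpoint of its own change. For the new bond, C5-O2 reaches half of its change at 42% of the stretch of the path in which the bonds change. For the bond that goes, C8-C5 reaches half of its change at 52% of that stretch.

Scorecard, item by item. On the height: the blind forecast of 55.0 kcal/mol for the barrier in electronic energy above the minimum at the reactant end of the path at B3LYP-D3(BJ)/def2-SVP in the gas phase was 18.2 kcal/mol too low. The blind forecast that the transition state would be late does not hold: judged by how far the bond changes have come, the transition state is central. As for the number of stages, the forecast that the path would run in two stages does not hold: along the path the bonds change in one stage. Turning to the sequence of the two bonds, the forecast that C5-O2 would change before C8-C5 along the path has the numbers leaning its way: they put C5-O2 ahead, though not by enough on every measure for a firm call.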